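`C[CH2:7][OH:8].C1COC(C[CH:1]=[O:3])O1>>C[CH:7]=[O:8].C1COC(C[CH2:1][OH:3])O1`

`C[CH2:7][OH:8].Fc1ccc(C[CH:1]=[O:3])cc1>>C[CH:7]=[O:8].Fc1ccc(C[CH2:1][OH:3])cc1`

One class holds both reactions shown: taken from left to right as drawn, either one is an uncatalysed transfer of two hydrogens from an alcohol to a carbonyl group.

Same in the 1,3-dioxolan-2-yl member and the 4-fluorophenyl member: ethanol stands on the left-hand side, acetaldehyde on the right-hand side. Ethanol's partner on the left is an aldehyde in each case, with C1 double-bonded to O3 and one hydrogen on C1. On the right stands the matching primary alcohol, with two hydrogens on C1 and a hydroxyl group at O3. The bond changes are identical in both members, labels included. New on the right: H7-C1 and H8-O3. Gone from the left: H7-C7 and O8-H8. C7-O8 rises to a double bond, and C1-O3 drops to a single bond.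

Now the one changed group. In the 1,3-dioxolan-2-yl member it is a five-membered ring with two oxygens, attached through the ring carbon between them. In the 4-fluorophenyl member it is a benzene ring with fluorine opposite the point of attachment. In each member, on both sides, the group is bound to the methylene carbon next to C1, one carbon away from that reacting atom.

One definition serves both members: right-hand side less left-hand side, taken between the separate, relaxed molecules of the two sides; neither the kind of energy nor the medium changes: each number is an electronic reaction energy in the gas phase; two reaction energies within 1.0 kcal/mol of each other are too close to call; otherwise the more negative one is named as the lower; the four numbers rest on the structures optimised at B3LYP-D3(BJ)/def2-SVP.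

At M06-2X/def2-TZVP the reaction energy of the 1,3-dioxolan-2-yl member is -3.5 kcal/mol and that of the 4-fluorophenyl member -2.6 kcal/mol: a difference of 0.9 kcal/mol, too close to call.

The 1,3-dioxolan-2-yl member has a reaction energy of -3.5 kcal/mol at ωB97M-V/def2-TZVP, the 4-fluorophenyl member one of -2.4 kcal/mol: a difference of 1.1 kcal/mol, and the 1,3-dioxolan-2-yl member lies lower.

Subtracting the 1,3-dioxolan-2-yl member's reaction energy from the 4-fluorophenyl member's gives the energy of a formal exchange: the 4-fluorophenyl member's reaction forwards, the 1,3-dioxolan-2-yl member's backwards.

On going from M06-2X/def2-TZVP to ωB97M-V/def2-TZVP the reaction energy of the 1,3-dioxolan-2-yl member shifts by 0.0 kcal/mol, the one of the 4-fluorophenyl member by +0.2 kcal/mol; the difference was +0.9 kcal/mol and becomes +1.1 kcal/mol: a change of 0.2 kcal/mol.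

For this class the count runs over 249 pairs, which draw on 225 reactions: the median shift of a reaction energy is 0.2 kcal/mol in size, the median change of a difference 0.2 kcal/mol; eight in ten differences change by 0.4 kcal/mol or less; 154 pairs can be ranked at M06-2X/def2-TZVP, and at ωB97M-V/def2-TZVP the ranking is unchanged in 150, reversed in none and lost, as too close, in 4; this pair is one of the pairs counted for the class.

For a pair of the class that was not counted, take the difference as it stands at M06-2X/def2-TZVP and use that value at ωB97M-V/def2-TZVP: eight pairs out of ten stay within 0.4 kcal/mol; the lower member stays the lower in 150 of 154 pairs that can be ranked; for a single reaction energy the median shift, 0.2 kcal/mol, is not above the 0.2 kcal/mol by which a difference changes; the accuracy of either level is not what these counts test.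

The rule, applied to this pair, misses by 0.2 kcal/mol, within the 0.4 kcal/mol allowed; and a ranking is possible at ωB97M-V/def2-TZVP (the 1,3-dioxolan-2-yl member lower) but not at M06-2X/def2-TZVP.

How often such an estimate holds was counted on some computed cases of the class; for further cases it may hold less often.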